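`C[CH:7]=[C:8]=O.CC(C)C=[C:4]=[O:9]`

A methyl group sits on C7 of the ketene `C[CH:7]=[C:8]=O`, and an isopropyl group sits on the carbon next to C4 of the ketene `CC(C)C=[C:4]=[O:9]`. The two molecules on the left are joined in the single molecule `CC(C)/C=[C:4]1/[C@H:7](C)[C:8](=O)[O:9]1` on the right. The step drawn here, read from left to right, is a [2+2] cycloaddition of two ketenes to a 4-alkylidene beta-lactone (the diketene type).

Each molecule on the left holds a chain of two cumulated double bonds, running from a substituted carbon through a central carbon to oxygen: C7, C8 and a carbonyl oxygen in the first ketene; the carbon bearing the isopropyl group, C4 and O9 in the second. The ring of the molecule on the right has four atoms, one of them oxygen, and carries a carbonyl group. Two bonds form between the ketenes. C7-C4 is a new carbon-carbon bond, joining the methyl-bearing end of the first ketene to the central carbon of the second. C8-O9 is a new carbon-oxygen bond, joining the central carbon of the first ketene to the oxygen of the second. No bond is drawn as breaking: C7-C8 drops to a single bond, and C4-O9 drops to a single bond. C7, doubly bonded on the left, is a stereocentre on the right, drawn with one configuration. The double bond at C4 is drawn outside the ring, toward the carbon bearing the isopropyl group, with a defined geometry.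

Geometries, harmonic frequencies and energies are all computed at B3LYP-D3(BJ)/def2-SVP in the gas phase; the class is one in which two molecules become one; both reaction energies are taken between the separate, relaxed molecules of the two sides, the reactant side's energy being taken off the product side's. This step's reaction energy is -31.7 kcal/mol in electronic energy and -27.2 kcal/mol with zero-point energy: a correction of +4.5 kcal/mol. The correction is a change in zero-point energy, the energy that every vibration keeps even at absolute zero: two molecules end as one, so free motion has turned into further vibrations, and the product side holds more zero-point energy. Taking every class together, over 22,029 computed steps in which two molecules become one, none larger than 28 non-hydrogen atoms, +4.5 kcal/mol is the median correction, and from +3.4 kcal/mol to +5.6 kcal/mol lie four in five; without a class to go by, the estimate is the electronic reaction energy plus 4.5 kcal/mol, give or take 1.1 kcal/mol. That margin comes from the classes counted, most of them cycloadditions, and holds less often outside them. Counting this class alone, 134 steps give a median correction of +4.1 kcal/mol, four in five between +3.8 kcal/mol and +4.7 kcal/mol; the step told here stands inside that range. The reaction energy with zero-point energy of a further step of this class is estimated by its electronic reaction energy plus 4.1 kcal/mol, the margin being 0.6 kcal/mol, that range's farthest reach from its median; neither margin says how accurate a reaction energy is at this level: each measures the spread of the correction. For this step the coarser estimate, -27.2 kcal/mol, meets the computed value to the tenth. The class's rule on this step: -31.7 kcal/mol plus 4.1 kcal/mol gives -27.6 kcal/mol, 0.4 kcal/mol from the computed -27.2 kcal/mol, inside the class's margin of 0.6 kcal/mol; here the coarser rule comes nearer.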